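For the step `Br[c:4]1[cH:7][cH:5]o[cH:6]1.COC(=O)[C:3](Cl)=[CH2:9]>>COC(=O)[C@:3]1(Cl)[C@@H:6]2O[C@@H:5]([CH:7]=[C:4]2Br)[CH2:9]1`, which bonds have to be made and broken, what sits at the reacting atoms, and how do the two sides of the step stand to each other? As drawn, from left to right, this step is a Diels-Alder reaction.

C5-C9 and C6-C3 are the two new bonds, and each joins a carbon of one molecule to a carbon of the other. In the drawing no atom leaves either molecule, and what is given up is double-bond character. C5-C7 drops to a single bond, C4-C6 drops to a single bond, and C9-C3 drops to a single bond, while C7-C4 rises to a double bond.

On the left stand two molecules. `Br[c:4]1[cH:7][cH:5]o[cH:6]1` is a furan, a five-membered ring whose oxygen lies between C5 and C6, with bromine on C4. `[CH2:9]=[C:3](Cl)C(=O)OC` is a methyl ester of acrylic acid, with C9 as its methylene end. C3 carries the chlorine and the methoxycarbonyl group. C5 and C6 each carry one hydrogen, and C6 stands next to the bromine-bearing C4.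

On the right stands one molecule, `COC(=O)[C@@:3]1(Cl)[CH2:9][C@@H:5]2[CH:7]=[C:4](Br)[C@H:6]1O2`. It is bicyclic: a six-membered carbon ring made of C5, C9, C3, C6, C4 and C7, with the oxygen as a bridge from C5 to C6. The drawing fixes the configuration at C3, C5 and C6.

Both reaction energies are differences between the separate, relaxed molecules of the two sides, product side less reactant side; the class is one in which two molecules become one; energies, geometries and harmonic frequencies alike come from B3LYP-D3(BJ)/def2-SVP, gas phase; 298.15 K, every species an ideal gas at 1 atm. This step has an electronic reaction energy of -12.7 kcal/mol; in free energy it stands at 5.0 kcal/mol: a correction of +17.7 kcal/mol. By itself the entropy term is +15.0 kcal/mol: of two molecules' translation and rotation only one molecule's is left in the product; the remaining +2.7 kcal/mol of the correction comes from zero-point energy and thermal enthalpy. For the 22,021 computed steps of whatever class in which two molecules become one, the largest with 28 non-hydrogen atoms, the corrections centre on a median of +18.1 kcal/mol, with four in five between +16.1 kcal/mol and +19.7 kcal/mol; where no class is known, add 18.1 kcal/mol to the electronic reaction energy and keep a margin of 2.0 kcal/mol. That margin comes from the classes counted, most of them cycloadditions, and does not hold for every class: many steps that join two molecules add only about 15 kcal/mol. In this class by itself 4,078 steps are counted: a median correction of +18.9 kcal/mol, with four in five from +17.3 kcal/mol to +19.7 kcal/mol; this step lies inside that range. The finer rule puts the reaction energy in free energy of a further step of the class at its electronic reaction energy plus 18.9 kcal/mol, margin 1.6 kcal/mol (how far that range reaches from its median); a margin here is on the correction alone, not on the reaction energy's own accuracy. For this step the coarser estimate is 5.4 kcal/mol, the computed value 5.0 kcal/mol: 0.4 kcal/mol away, inside the coarser rule's margin of 2.0 kcal/mol. Worked with the class's median, -12.7 kcal/mol plus 18.9 kcal/mol comes to 6.2 kcal/mol, 1.2 kcal/mol from the computed 5.0 kcal/mol, inside the class's margin of 1.6 kcal/mol; on this step the rule by the count of molecules is the closer of the two.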